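For the step `c1ccc([C:3]#[N+:4][CH2-:2])cc1.FC(F)(F)[CH:6]=[CH2:9]>>FC(F)(F)[C@@H:6]1[C:3](c2ccccc2)=[N:4][CH2:2][CH2:9]1`, how high is the barrier above the complex of the two partners, and what does the transition state look like?

The forecaster reasoned that the methylene end at C2 would act like a carbanion and that C3 would be the electrophilic end, which is probably mistaken, as the nitrile carbon C3 is usually the nucleophilic end of such a dipole. As drawn, from left to right, this step is a 1,3-dipolar cycloaddition of a nitrile ylide to an alkene. Partner A is `[CH2-:2][N+:4]#[C:3]c1ccccc1`, which bears C2, C3 and N4, and partner B is `[CH2:9]=[CH:6]C(F)(F)F`, which bears C6 and C9. In the drawing, C3 carries the phenyl group and C6 carries the trifluoromethyl group. Two bonds form, C3-C6 and C2-C9. The drawn product holds a five-membered ring with a carbon-nitrogen double bond.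

The forecaster expected the filled orbital of partner A and the empty orbital of partner B to carry the interaction. It reasoned that the trifluoromethyl group would make partner B a good acceptor. It thought that the filled orbital of partner A would be concentrated on C2 (probably a mistake, as that orbital is usually taken to be largest on C3) and that the empty orbital of partner B would have its larger lobe on C9. The forecaster concluded that the two ends of partner A would differ so strongly that the transition state should be markedly asynchronous. C2-C9 was expected to be the advanced bond, and C3-C6 was expected to trail it at a greater distance. It argued that conjugation of the phenyl group with C3 should delay closure of C3-C6. It reasoned that a very nucleophilic partner A meeting an acceptor partner B would ease the climb from the complex, and that the transition state would be early. It guessed a value for the barrier and a distance for each forming bond.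

Now the geometry. The optimised saddle point has a single imaginary frequency of 266i cm-1, and the path has a single stage. At the terminal carbon C9 the optimised structure shows a C2-C9 distance of 2.42 Å at the transition state. The forecast of 2.20 Å for C2-C9 turned out 0.22 Å too short. At the substituted carbon C6 the same structure has a C3-C6 distance of 2.52 Å. The forecast of 2.70 Å for C3-C6 turned out 0.18 Å too long. C2-C9 at the transition state, 2.42 Å, is shorter than C3-C6, 2.52 Å. The path ends with a C3-C6 distance of 1.54 Å at the product end of the path and a C2-C9 distance of 1.54 Å.

By bond order is meant the Wiberg bond order in the IAO basis, by charge the IAO charge, at B3LYP-D3(BJ)/def2-SVP. The saddle point carries C3-C6 with a bond order of 0.20 at the transition state and C2-C9 with a bond order of 0.25. Inside the partners the same point has C6-C9 with a bond order of 1.68 and C2-N4 with a bond order of 1.46. What progress do these values stand for? C3-C6 stands at 18% of its change in bond order, and C2-C9 stands at 22% of its change in bond order. The two forming bonds have made 20% of their change in bond order on average, and C2-C9 and C3-C6 are about equally far along at the transition state. The transition state is thus less asynchronous than the forecaster expected. The blind forecast that the transition state would be early holds: this is an early transition state.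

Charge moves between the partners on the way to this point: partner A has given up 0.16 e of charge at the transition state, and partner B has taken up 0.16 e of charge at the transition state.

For the energies that come next, the setting, unless another is named: enthalpy, ωB97M-V/def2-TZVP//B3LYP-D3(BJ)/def2-SVP, the gas phase, with a barrier measured from the complex of the two partners. Among the frontier orbitals, the gap from the HOMO of partner A to the LUMO of partner B at B3LYP-D3(BJ)/def2-SVP, 4.6 eV, is smaller than the gap from the HOMO of partner B to the LUMO of partner A at B3LYP-D3(BJ)/def2-SVP, 6.8 eV. Reaching the saddle point has its price: the electronic distortion energy of partner B at B3LYP-D3(BJ)/def2-SVP in the gas phase, 5.2 kcal/mol, is smaller than that of partner A, 8.7 kcal/mol. Set beside these costs stands an electronic interaction energy of -16.7 kcal/mol between the two distorted partners at the transition state at B3LYP-D3(BJ)/def2-SVP in the gas phase. Across the whole step the calculation gives a reaction energy of -73.2 kcal/mol in enthalpy between the minima at the two ends of the path at ωB97M-V/def2-TZVP//B3LYP-D3(BJ)/def2-SVP in the gas phase.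

How high is the climb? The barrier in enthalpy above the complex of the two partners in the gas phase, always with the saddle point and the minima on both sides as optimised at B3LYP-D3(BJ)/def2-SVP, comes to 2.4 kcal/mol at B3LYP-D3(BJ)/def2-SVP, 3.5 kcal/mol at B3LYP/6-31G(d), 2.6 kcal/mol at M06-2X/6-31G(d), 4.0 kcal/mol at M06-2X/def2-TZVP and 3.8 kcal/mol at ωB97M-V/def2-TZVP. The blind forecast of 9.0 kcal/mol for the barrier in enthalpy above the complex of the two partners at ωB97M-V/def2-TZVP//B3LYP-D3(BJ)/def2-SVP in the gas phase turned out 5.2 kcal/mol too high.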